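The two four-membered rings compared here, `C[C:2]1=[N:6][C@H:7](C)[CH2:3]1` and `C[C@@H:7]1[CH2:3][C:2](c2c(F)c(F)c(F)c(F)c2F)=[N:6]1`, are drawn on one skeleton. In each, the ring runs through C2, N6, C7 and C3: C2 is double-bonded to N6, C7 carries a methyl group and a hydrogen, and C3 is a methylene carbon. The group on C2 is the one difference: a methyl group in one member, a pentafluorophenyl group in the other. For the methyl member the step is written `C[C:2]1=[N:6][C@H:7](C)[CH2:3]1>>C[C:2](/[N:6]=[CH:7]\C)=[CH2:3]`. C3-C7 breaks, C3-C2 rises to a double bond, N6-C7 rises to a double bond, and C2-N6 drops to a single bond. The pentafluorophenyl member opens in the same way to `[CH2:3]=[C:2](/[N:6]=[CH:7]\C)c1c(F)c(F)c(F)c(F)c1F`. The varied group stands on C2. That atom is no end of C3-C7; it is an end of C3-C2 and of C2-N6, whose drawn orders change.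

The forecaster reasoned that a group off the breaking bond should act indirectly. The forecaster argued that conjugation would be the main channel: an aryl ring should spread the partial pi character of the four-atom array, even if that ring were electron-poor. It judged the pentafluorophenyl ring a weaker conjugating partner than an ordinary phenyl ring. It expected the ortho fluorines to twist that ring and eat into the stabilisation. It also expected the electron-withdrawing ring to make C2 a better acceptor for density flowing from the breaking bond. The forecaster concluded that the pentafluorophenyl member should have the lower barrier, and it guessed the gap between the two members as a figure.

What follows is electronic energy at ωB97M-V/def2-TZVP on geometries from B3LYP-D3(BJ)/def2-SVP in the gas phase wherever nothing else is named, with each barrier counted from the reactant at its lowest located minimum. The blind forecast that the pentafluorophenyl member would have the lower barrier holds: the barrier in electronic energy above the reactant at its lowest located minimum at ωB97M-V/def2-TZVP//B3LYP-D3(BJ)/def2-SVP in the gas phase for the pentafluorophenyl member, 41.7 kcal/mol, is lower than that for the methyl member, 42.8 kcal/mol. As for the size of the gap, the blind forecast of 2.0 kcal/mol for the gap by which the pentafluorophenyl member would lie below the other, both barriers taken in electronic energy above the reactant at its lowest located minimum at ωB97M-V/def2-TZVP//B3LYP-D3(BJ)/def2-SVP in the gas phase, came out 0.9 kcal/mol too large, which counts as a hit. Read from one member to the other, the barrier in electronic energy above the reactant at its lowest located minimum at ωB97M-V/def2-TZVP//B3LYP-D3(BJ)/def2-SVP in the gas phase of the methyl member lies 1.1 kcal/mol above that of the pentafluorophenyl member.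

A chemist who has changed the group on C2 asks next about the one bond that breaks, C3-C7: how far has it come at the saddle point of each member? Bond orders are Wiberg bond orders in the IAO basis, at B3LYP-D3(BJ)/def2-SVP. On that scale, the share of its change in bond order that C3-C7 has made at the transition state of the pentafluorophenyl member, 47%, and that at the transition state of the methyl member, 47%, are about the same. Placed along the path as a whole, the transition state is central in both members.

Where the step ends is the next question. The products of both members are open chains with C3-C2 and N6-C7 drawn double. For the two ends, the reaction energy in electronic energy between the separate, relaxed molecules of the two sides at ωB97M-V/def2-TZVP//B3LYP-D3(BJ)/def2-SVP in the gas phase for the pentafluorophenyl member, -0.2 kcal/mol, and that for the methyl member, 0.4 kcal/mol, are about the same. One further pair of barriers remains: the barrier in electronic energy above the reactant at its lowest located minimum at B3LYP-D3(BJ)/def2-SVP in the gas phase for the pentafluorophenyl member, 38.8 kcal/mol, and that for the methyl member, 39.3 kcal/mol, are about the same.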